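Which bonds have to be made in `C/[N:8]=[N+:5](\C)[N-:1]c1ccc(Br)cc1.FC(F)(F)[C:4]#[CH:3]>>C[N:8]1[N:5](C)[N:1](c2ccc(Br)cc2)[C:4](C(F)(F)F)=[CH:3]1`, which ones have to give way, and what can be said about its barrier?

Two bonds have to be made, N8-C3 and N1-C4, and no bond breaks as drawn: N8-N5 drops to a single bond, and C3-C4 goes from a triple to a double bond. The step drawn here, read from left to right, is a 1,3-dipolar cycloaddition of an azimine to an alkyne.

Let us go through the two molecules slowly. The azimine is a chain of three nitrogens, N8, N5 and N1. N8 stands at one end, carries a methyl group and is joined to N5 by a double bond. N5, the middle nitrogen, carries another methyl group and the formal positive charge. N1 stands at the other end, joined to N5 by a single bond; it carries the formal negative charge and a phenyl ring with bromine in the para position. The alkyne is a small molecule with a triple bond between C3 and C4. C3 is the terminal carbon and carries hydrogen, and C4 carries the trifluoromethyl group.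

Now match the ends. The drawing pairs them in one particular way: N8, with its methyl group, bonds to C3, the carbon with the hydrogen, and N1, with its aryl ring, bonds to C4, the carbon with the trifluoromethyl group.

What is new in the product is a five-membered ring of three nitrogens and two carbons, closed by N8-C3 and N1-C4, with a double bond between C3 and C4. The formal charges of the azimine are gone.

Counted from the separated molecules: electronic energies, gas phase, geometries from B3LYP-D3(BJ)/def2-SVP throughout. This step's barrier is 13.4 kcal/mol at M06-2X/def2-TZVP and 12.0 kcal/mol at ωB97M-V/def2-TZVP: it moves by -1.4 kcal/mol. Its class, 255 steps computed alike, has a median of -0.9 kcal/mol for that change, with eight of ten from -1.7 kcal/mol to -0.2 kcal/mol: this step lies inside that span. What to allow for on a next step of this class computed alike: 0.8 kcal/mol around the barrier at M06-2X/def2-TZVP with the class's median added, as in eight of ten or more of these steps. This step's own sum, 12.5 kcal/mol, misses its barrier at ωB97M-V/def2-TZVP by 0.5 kcal/mol: within the allowance.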